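Let us begin with what stands on the board. The first molecule, `N[CH:9]=[CH2:6]`, is a carbon-carbon double bond between C9 and C6; C9 carries an amino group, and C6 is the free methylene end. The second, `N[C:1]1([OH:3])C[CH2:5]1`, is a three-membered carbon ring. Its C1 carries both an amino group and the hydroxyl group made of O3 and H3, and C5 is one of the two ring methylenes next to C1.

Now we read the product, `N[CH:9]([CH3:6])[CH2:5]C[C:1](N)=[O:3]`. H3 has left oxygen and sits on C6, which is now a methyl group. C5 is joined to C9 and is no longer joined to C1, so the small ring has opened. In bonds: C6-H3 forms and C9-C5 forms, while O3-H3 breaks and C5-C1 breaks. C1-O3 rises to a double bond, which leaves C1 as the carbon of an amide group, and C9-C6 drops to a single bond. At the saddle point the reacting atoms form a ring of six: C1, O3, H3, C6, C9 and C5.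

How high is the barrier of this step, and how does the number depend on the level that is asked? We fix our convention before any energy: unless something else is named, an energy here is an electronic energy at B3LYP-D3(BJ)/def2-SVP in the gas phase, and a barrier is counted from the separated molecules. The geometries are those of B3LYP-D3(BJ)/def2-SVP, and for this step we find a barrier in electronic energy above the separated molecules at B3LYP-D3(BJ)/def2-SVP in the gas phase that comes to 24.9 kcal/mol.

What does the next level give for the barrier? Here we get a barrier in electronic energy above the separated molecules at B3LYP/def2-SVP//B3LYP-D3(BJ)/def2-SVP in the gas phase that comes to 31.1 kcal/mol. Set against the geometry's own level, in electronic energy in the gas phase, the change from B3LYP-D3(BJ)/def2-SVP to B3LYP/def2-SVP//B3LYP-D3(BJ)/def2-SVP raises the barrier, counted from the separated molecules, by 6.2 kcal/mol.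

And the third level? The single points yield a barrier in electronic energy above the separated molecules at ωB97M-V/def2-TZVP//B3LYP-D3(BJ)/def2-SVP in the gas phase that comes to 34.4 kcal/mol. For this last comparison, in electronic energy in the gas phase, the change from B3LYP-D3(BJ)/def2-SVP to ωB97M-V/def2-TZVP//B3LYP-D3(BJ)/def2-SVP raises the barrier, counted from the separated molecules, by 9.5 kcal/mol.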